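The bonds to be made and broken can be read from this reaction: `[CH:4]#[N+:1][CH2-:5].N#C[C:9]1=[CH:3]CCC1>>N#C[C@@:9]12CCC[C@@H:3]1[CH:4]=[N:1][CH2:5]2`. The step drawn here, read from left to right, is a 1,3-dipolar cycloaddition of a nitrile ylide to an alkene.

Which bonds have to be made, and which broken? Two bonds form, C4-C3 and C5-C9, and each joins a carbon of one molecule to a carbon of the other. No bond breaks as drawn. C3-C9 drops to a single bond. N1-C5 is drawn as a single bond on both sides of the arrow.

What is the first molecule? The ylide `[CH:4]#[N+:1][CH2-:5]` is a chain of three heavy atoms, C4, N1 and C5. C4 bears one hydrogen and is joined to N1 by a triple bond. N1 carries a formal positive charge. C5 is a methylene end with a formal negative charge. Neither end of the chain carries a substituent.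

What is its partner? The alkene `N#C[C:9]1=[CH:3]CCC1` is a five-membered carbon ring with one double bond, between C3 and C9. C9 bears the cyano group and C3 bears one hydrogen. The other three ring atoms are methylene groups.

What is new in the product? In `N#C[C@@:9]12CCC[C@@H:3]1[CH:4]=[N:1][CH2:5]2` a second five-membered ring, made up of C3, C4, N1, C5 and C9, shares the C3-C9 bond with the carbon ring, and no formal charge remains. C4 keeps its hydrogen and now has a double bond to N1. C5 is a methylene group between N1 and C9. C9 bears the cyano group and three ring bonds, and C3 bears its hydrogen and the new bond to C4.

Counted from the complex of the two partners: electronic energies, gas phase, geometries from B3LYP-D3(BJ)/def2-SVP throughout. Counted from the separated molecules this step's barrier at B3LYP-D3(BJ)/def2-SVP is 0.7 kcal/mol: the two first bind to a complex 6.3 kcal/mol below them, and it is from that complex that the climb to the saddle point starts; so the barriers here count from it. One caution: in a basis of this size each partner borrows the other's basis functions once the two are close, which lowers the complex and the transition state by a few kcal/mol against the separated molecules (basis-set superposition).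

This step's barrier is 7.0 kcal/mol at B3LYP-D3(BJ)/def2-SVP and 8.9 kcal/mol at ωB97M-V/def2-TZVP: it moves by +1.9 kcal/mol. For that change the class's median is +1.3 kcal/mol over 193 steps computed alike; eight of ten lie between +0.5 kcal/mol and +1.9 kcal/mol; this step lies at the upper edge of that span. A next step of this class computed alike: its barrier at B3LYP-D3(BJ)/def2-SVP plus the class's median, give or take 0.8 kcal/mol, is what to expect at ωB97M-V/def2-TZVP: it held in eight of ten or more of these steps. For this step the sum is 8.3 kcal/mol and the barrier at ωB97M-V/def2-TZVP 8.9 kcal/mol: 0.6 kcal/mol apart, within the allowance; with nothing added the two barriers lie 1.9 kcal/mol apart; this step is one of the 193 steps counted.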